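The bonds to be made and broken stand in the labels of `C[C:6]#[N+:8][CH2-:3].CCO[C:1](C)=[CH2:5]>>CCO[C@@:1]1(C)[CH2:3][N:8]=[C:6](C)[CH2:5]1`: C6-C5 forms, C3-C1 forms, and no bond breaks as drawn. C5-C1 drops to a single bond, and C6-N8 drops from a triple to a double bond. C1 bears the ethoxy group and a methyl group, C6 bears a methyl group, and C3 and C5 enter as methylene ends. In the product `CCO[C@@:1]1(C)[CH2:3][N:8]=[C:6](C)[CH2:5]1`, the atoms C1, C3, N8, C6 and C5 make up a five-membered ring.

The step drawn here, read from left to right, is a 1,3-dipolar cycloaddition of a nitrile ylide to an alkene.

The saddle point and the minima on both sides were optimised at B3LYP-D3(BJ)/def2-SVP, and every other level here is a single point on those structures. How high is the barrier at each level? What does each change of level do to it? And what energy separates the two sides of the step? The level is B3LYP-D3(BJ)/def2-SVP in the gas phase, the energies are given in electronic energy and a barrier is counted from the separated molecules, unless something else is named.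

The shifts come before the barriers themselves. Three of the levels share one basis set, and they stand in turn at the head of the row. For the opening one of the three, in electronic energy in the gas phase, the change from B3LYP-D3(BJ)/def2-SVP to B3LYP/6-31G(d)//B3LYP-D3(BJ)/def2-SVP raises the barrier, counted from the separated molecules, by 6.9 kcal/mol. Next in the row, in electronic energy in the gas phase, the change from B3LYP-D3(BJ)/def2-SVP to B3LYP-D3(BJ)/6-31G(d)//B3LYP-D3(BJ)/def2-SVP lowers the barrier, counted from the separated molecules, by 1.8 kcal/mol. With the third, in electronic energy in the gas phase, the change from B3LYP-D3(BJ)/def2-SVP to M06-2X/6-31G(d)//B3LYP-D3(BJ)/def2-SVP moves the barrier, counted from the separated molecules, by 0.1 kcal/mol: the two values count as about the same. The method of that third level returns on a second basis set, and in electronic energy in the gas phase, the change from B3LYP-D3(BJ)/def2-SVP to M06-2X/def2-TZVP//B3LYP-D3(BJ)/def2-SVP raises the barrier, counted from the separated molecules, by 3.7 kcal/mol. The last level carries a functional and a basis set of its own: in electronic energy in the gas phase, the change from B3LYP-D3(BJ)/def2-SVP to ωB97X-D/6-311+G(d,p)//B3LYP-D3(BJ)/def2-SVP raises the barrier, counted from the separated molecules, by 3.2 kcal/mol.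

What, then, is the barrier at each of them? The values come in the same order of levels, with the geometry's own level at the head. Level after level on the same structures (the saddle point and the minima on both sides, from B3LYP-D3(BJ)/def2-SVP), the barrier in electronic energy above the separated molecules in the gas phase reads 11.4 kcal/mol at B3LYP-D3(BJ)/def2-SVP, 18.3 kcal/mol at B3LYP/6-31G(d), 9.6 kcal/mol at B3LYP-D3(BJ)/6-31G(d), 11.5 kcal/mol at M06-2X/6-31G(d), 15.1 kcal/mol at M06-2X/def2-TZVP and 14.6 kcal/mol at ωB97X-D/6-311+G(d,p).

Now the two sides of the step. The geometry's own level gives a -65.6 kcal/mol reaction energy at B3LYP-D3(BJ)/def2-SVP in the gas phase, in electronic energy, between the separate, relaxed molecules of the two sides. The row of levels on the shared basis set opens with a -61.6 kcal/mol reaction energy at B3LYP/6-31G(d)//B3LYP-D3(BJ)/def2-SVP in the gas phase, in electronic energy, between the separate, relaxed molecules of the two sides and a -69.7 kcal/mol reaction energy at B3LYP-D3(BJ)/6-31G(d)//B3LYP-D3(BJ)/def2-SVP in the gas phase, in electronic energy, between the separate, relaxed molecules of the two sides. Its third member comes to a -76.6 kcal/mol reaction energy at M06-2X/6-31G(d)//B3LYP-D3(BJ)/def2-SVP in the gas phase, in electronic energy, between the separate, relaxed molecules of the two sides. The remaining two levels come to a -68.9 kcal/mol reaction energy at M06-2X/def2-TZVP//B3LYP-D3(BJ)/def2-SVP in the gas phase, in electronic energy, between the separate, relaxed molecules of the two sides and a -73.1 kcal/mol reaction energy at ωB97X-D/6-311+G(d,p)//B3LYP-D3(BJ)/def2-SVP in the gas phase, in electronic energy, between the separate, relaxed molecules of the two sides.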